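The forecaster had the two drawn molecules, the bonds that change, the method and the questions asked; no length, no energy and no charge from the calculation was in view. The structures themselves are simple to read. One molecule is an aldehyde with a tertiary carbon next to the carbonyl group, the other a vinyl group carrying an amino group: partner A is `C[CH:8](C)[CH:7]=[O:6]`, which bears H8, O6, C7 and C8, and partner B is `[CH2:4]=[CH:3]N`, which bears C3 and C4. In the product H8 has left C8 and sits on C4, and O6 is tied to C3, the carbon that bears the amino group. In bond terms, C8-H8 breaks, while C4-H8 forms and C3-O6 forms. C7-O6 drops to a single bond, C8-C7 rises to a double bond, and C3-C4 drops to a single bond. The reacting atoms form a ring of six atoms at the transition state.

From this the forecaster reasoned that a strong carbonyl double bond would be given up for weaker replacements, so that the step should cost energy overall. It reasoned further that a six-membered shift with charge separation and no solvent around it should meet a high barrier. Because the step was thought to run against the energy gradient, the forecaster expected a transition state that looks like the product. The oxygen-to-carbon contact should then already be fairly short, and the breaking bond to hydrogen should be noticeably stretched. The forecaster concluded that the transition state would be late.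

Now to the computed structure, starting with the hydrogen that moves. At the outset the optimised path has C8-H8 at 1.11 Å at the reactant end of the path, and at the top of the path it has C8-H8 at 1.55 Å at the transition state. The forecast of 1.40 Å for C8-H8 is 0.15 Å shorter than the calculated value and counts as a hit. On the receiving side the geometry shows C4-H8 at 1.30 Å, to be set against C4-H8 at 1.10 Å at the product end of the path. The other new bond is the one from oxygen. Here the saddle point has C3-O6 at 2.45 Å at the transition state, while the finished ether has C3-O6 at 1.45 Å at the product end of the path. On this distance, the blind forecast of 1.95 Å for C3-O6 at the transition state is 0.50 Å shorter than the calculated value.

Lengths are one way to ask how far each bond has come; bond orders are another, and here charges are IAO charges and bond orders are Wiberg bond orders in the IAO basis. For the hydrogen leaving its carbon, C8-H8 has made 66% of its change in bond order at the transition state. For its arrival at the vinyl end, C4-H8 has made 57% of its change in bond order. For the oxygen, C3-O6 has made 16% of its change in bond order. On average the three forming and breaking bonds stand at 47% of their change in bond order. As to where the saddle point lies along the way, the blind forecast that the transition state would be late does not hold: the transition state is central.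

What remains is the height of the climb. A word on conventions: energies are given in electronic energy at B3LYP-D3(BJ)/def2-SVP in the gas phase, unless something else is named, and a barrier is counted from the separated molecules. The calculation finds a 20.7 kcal/mol barrier in electronic energy above the separated molecules at B3LYP-D3(BJ)/def2-SVP in the gas phase. The blind forecast of 33.0 kcal/mol for the barrier in electronic energy above the separated molecules at B3LYP-D3(BJ)/def2-SVP in the gas phase lies 12.3 kcal/mol over the calculated value. With the geometries unchanged, a better level, ωB97M-V/def2-TZVP, gives this step a barrier of 30.2 kcal/mol.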